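Look at what sits on the reacting atoms of `CCC=[C:4]=[O:7].O=[C:1]=[CH:8]Cl>>CC/C=[C:4]1\[O:7][C:1](=O)[C@H:8]1Cl`. Both molecules on the left are ketenes, each a chain of two carbons and an oxygen joined by two double bonds. In `CCC=[C:4]=[O:7]` the reacting atoms are the middle carbon C4 and its oxygen O7. C4 carries no hydrogen and no substituent of its own: besides O7 its one neighbour is a carbon that bears a hydrogen and an ethyl group, so the ethyl group stands next to a reacting atom and not on it. In `O=[C:1]=[CH:8]Cl` the reacting atoms are the middle carbon C1 and the end carbon C8. C8 bears a hydrogen and a chlorine atom, so the chlorine sits directly on a reacting atom. C1 carries just its own oxygen, which keeps its double bond through the step.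

The step drawn here, read from left to right, is a [2+2] cycloaddition of two ketenes to a 4-alkylidene beta-lactone (the diketene type).

Reading across to `CC/C=[C:4]1\[O:7][C:1](=O)[C@H:8]1Cl`, two bonds form. C8 of the one ketene joins C4 of the other, and C8-C4 is a new carbon-carbon bond. O7 joins C1, and C1-O7 is a new carbon-oxygen bond. These two new bonds close a ring of four atoms: C4, O7, C1 and C8. C8-C1 drops to a single bond. C4-O7 drops to a single bond. No bond breaks outright. O7 ends as the ring oxygen, bonded to C4 and C1. C1 ends as a carbonyl carbon in the ring, so C1, its outer oxygen and O7 make up the ester group of the product. C8 ends as a ring carbon with four single bonds, to C1, C4, the chlorine and its hydrogen, and the product is drawn with a defined configuration there. C4 ends bonded to O7 and C8 and keeps its double bond to the carbon with the ethyl group, which now lies outside the ring, and that double bond is drawn with a defined geometry. The chlorine stands on one end of the new bond C8-C4, and the ethyl group is one atom removed from its other end.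

At B3LYP-D3(BJ)/def2-SVP in the gas phase: electronic energies, counted from the complex of the two partners; a bond's progress is the share made of its change in Wiberg bond order between the path's two ends. This step's barrier is 20.3 kcal/mol and its reaction energy -29.7 kcal/mol. At the saddle point C8-C4 measures 1.82 Å (bond order 0.51) and C1-O7 measures 2.45 Å (bond order 0.12). The 251 steps of its class, computed alike, have a median of 33% for how far the two forming bonds have come at the saddle point, and eight of ten lie between 26% and 44%; here it is 31% on the mean: this step lies inside that span. Cut in two at their median reaction energy, -30.8 kcal/mol, these steps part so: the more downhill half has its saddle points at a median of 28%, the other half at 39%: in this class the bonds have come less far at the saddle points of the more downhill steps; this step is of the less downhill half. Three classes computed alike, in the order of their median reaction energies, each with that median and with the median of how far the bonds have come at its saddle points: a 1,3-dipolar cycloaddition of an azomethine imine to an alkene, 120 steps: -37.5 kcal/mol, 31%; this step's class, 251 steps: -30.8 kcal/mol, 33%; a cheletropic loss of carbon monoxide from a cyclic ketone to a diene, 333 steps: +28.4 kcal/mol, 58%. In 97 of every 100 steps of this step's class the bond that stands in C8-C4's place is further along at the saddle point than the one in C1-O7's, in 0 the other way round; in 3 the two are level or no call can be made; in this step C8-C4 is the further along. In this step's class the bonds have come within 11 points of the class's median in eight of ten or more of the steps: so much to allow for on a next step of the class; less far the more downhill that next step is.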